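The forecaster in this case had the structures, the list of bonds that change, the level and the medium in front of it; it had no number from the calculation. The step is `CC[C@]1(C)C[C@@:2]2(C)[N:8]=[N:3][C@@H:5]1[N:7]=[N:6]2>>CC[C@]1(C)C[C:2](C)=[N:8][N:3]=[CH:5]1.[N:7]#[N:6]`. In the reactant, `CC[C@]1(C)C[C@:2]2(C)[N:6]=[N:7][C@H:5]1[N:3]=[N:8]2`, the bridgehead carbons C2 and C5 are joined by three bridges of two atoms each: the azo unit of N3 and N8, the azo unit of N6 and N7, and a saturated two-carbon bridge with one quaternary carbon bearing an ethyl and a methyl group. C2 carries a methyl group and C5 carries a hydrogen. C2-N6 and N7-C5 break. C2-N8 and C5-N3 rise to double bonds, N3-N8 drops to a single bond and N6-N7 rises to a triple bond. What remains beside dinitrogen is the six-membered ring of `CC[C@@]1(C)C=NN=C(C)C1`.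

The forecaster reasoned that the step should be a concerted cycloreversion expelling dinitrogen. The forecaster argued that the driving force should be large, since it pictured a cage opening and two carbon-nitrogen single bonds giving way to a nitrogen-nitrogen triple bond. It expected that driving force to keep the barrier down. The forecaster judged the two breaking bonds electronically alike, so it expected their lengths at the transition state to lie close to each other. It reasoned that C2-N6 should stretch a little more readily because of the methyl group on the quaternary C2. N7-C5 was expected to stay a little shorter with only a hydrogen on C5. It judged the transition state to be central since it pictured the nitrogen-nitrogen distance as already shortened.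

Now to the calculation, and first to its energies. For everything that comes next, barriers are counted from the minimum at the reactant end of the path; unless something else is named they are given in free energy (harmonic, 1 M), in the gas phase, at ωB97M-V/def2-TZVP//B3LYP-D3(BJ)/def2-SVP. For the step as a whole the calculation arrives at a reaction energy in free energy (harmonic, 1 M) between the minima at the two ends of the path at ωB97M-V/def2-TZVP//B3LYP-D3(BJ)/def2-SVP in the gas phase that comes to -46.4 kcal/mol. How far does a continuum medium shift the climb? Going from the gas phase to the SMD (solvation model based on density) continuum model of acetonitrile at B3LYP-D3(BJ)/def2-SVP, in electronic energy, moves the barrier, counted from the reactant at its lowest located minimum, by 0.1 kcal/mol, which counts as about the same, and going from the gas phase to the SMD (solvation model based on density) continuum model of toluene at B3LYP-D3(BJ)/def2-SVP, in electronic energy, moves the barrier, counted from the reactant at its lowest located minimum, by 0.1 kcal/mol, which counts as about the same. The choice of functional and basis set is the next question. On the geometries optimised at B3LYP-D3(BJ)/def2-SVP, the saddle point's and those of the minima on both sides, the barrier in free energy (harmonic, 1 M) above the minimum at the reactant end of the path in the gas phase comes to 7.7 kcal/mol at B3LYP-D3(BJ)/def2-SVP, 9.2 kcal/mol at M06-2X/def2-TZVP, 11.0 kcal/mol at ωB97X-D/6-311+G(d,p), 12.1 kcal/mol at ωB97X-D/def2-SVP and 10.5 kcal/mol at ωB97M-V/def2-TZVP. The blind forecast of 24.0 kcal/mol for the barrier in free energy (harmonic, 1 M) above the minimum at the reactant end of the path at ωB97M-V/def2-TZVP//B3LYP-D3(BJ)/def2-SVP in the gas phase lies 13.5 kcal/mol over the calculated value.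

The geometry of the path comes next. Along the reaction coordinate, the path has a single stage. The saddle point has a single imaginary frequency of 524i cm-1. The cage starts out with C2-N6 measuring 1.48 Å at the reactant end of the path and N7-C5 measuring 1.47 Å. The optimised saddle point has C2-N6 measuring 1.85 Å at the transition state; the forecast of 2.18 Å for C2-N6 is 0.33 Å longer than the calculated value. For the bond to C5 the same structure has N7-C5 measuring 1.79 Å. The forecast of 2.10 Å for N7-C5 is 0.31 Å longer than the calculated value. N7-C5 at the transition state, 1.79 Å, is shorter than C2-N6, 1.85 Å.

Lengths alone leave the electronic side of the step open. Bond orders are Wiberg bond orders in the IAO basis and charges are IAO charges, at B3LYP-D3(BJ)/def2-SVP. In these terms the calculation assigns a bond order of 0.53 for C2-N6 at the transition state and a bond order of 0.59 for N7-C5. Within the ring it assigns a bond order of 1.27 for C2-N8, a bond order of 1.27 for C5-N3 and a bond order of 1.54 for N3-N8. The departing unit has a bond order of 2.34 for N6-N7. On the two atoms of that unit, the computed charges are -0.12 e on N6 at the reactant end of the path and -0.06 e on N6 at the transition state, then -0.11 e on N7 at the reactant end of the path and -0.05 e on N7 at the transition state. The motion at the saddle point is shared out in the imaginary mode: of the stretching of the two breaking bonds in the imaginary mode, C2-N6 makes up 51%, and of the stretching of the two breaking bonds in the imaginary mode, N7-C5 makes up 49%. C2-N6 and N7-C5 are about equally far along at the transition state. In terms of progress, C2-N6 has covered 45% of the way to its product bond order at the transition state, and N7-C5 has covered 40% of the way to its product bond order. The two breaking bonds have made 43% of their change in bond order on average. On where the saddle point stands along the path, the blind forecast that the transition state would be central holds: the transition state is central.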